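Read as drawn, the reaction is `[N-:5]=[N+:6]=[O:8].C/[CH:3]=[CH:4]/CC#N>>C[C@H:3]1[N:5]=[N:6][O:8][C@@H:4]1CC#N`. Nitrous oxide, `[N-:5]=[N+:6]=[O:8]`, adds across the double bond of a trans alkene, here `C/[CH:3]=[CH:4]/CC#N`. Two bonds form, O8-C4 and N5-C3, and a five-membered ring closes. C4-C3 drops to a single bond, and O8-N6 drops to a single bond as well. A methyl group stands on C3 in both members. The one change is the group on C4. In the cyanomethyl member a methylene carbon is bonded to C4, and the cyano group stands on that methylene. The other member starts from `C/[CH:3]=[CH:4]/OC(F)(F)F`, in which the oxygen of a trifluoromethoxy group is bonded directly to C4, and the trifluoromethyl group stands on that oxygen. The varied group therefore sits on an atom that gains a bond.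

From these structures the forecaster reasoned that the barrier would depend on how well the alkene could pass electron density to the nitrous oxide. The forecaster expected positive character to develop at C4 as the bonds formed. The forecaster thought that the cyanomethyl group would act as a slightly electron-poor alkyl group, and it thought that this group would give C4 no stabilization. The forecaster reasoned that the oxygen lone pair of the trifluoromethoxy group would stay in conjugation with the double bond, although the fluorines should drain it. The forecaster assumed that this lone pair would stabilize the positive charge at C4. The forecaster judged that the inductive pull of fluorine would offset part of that gain. The forecaster concluded that the trifluoromethoxy member would have the lower barrier, and it guessed a size for the gap.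

The setting, unless another is named: electronic energy, ωB97M-V/def2-TZVP//B3LYP-D3(BJ)/def2-SVP, the gas phase, with a barrier measured from the separated molecules. The blind forecast that the trifluoromethoxy member would have the lower barrier does not hold: the barrier in electronic energy above the separated molecules at ωB97M-V/def2-TZVP//B3LYP-D3(BJ)/def2-SVP in the gas phase for the cyanomethyl member, 30.2 kcal/mol, is lower than that for the trifluoromethoxy member, 31.5 kcal/mol. As to the size of the gap, the blind forecast of 2.0 kcal/mol for the gap by which the trifluoromethoxy member would lie below the other, both barriers taken in electronic energy above the separated molecules at ωB97M-V/def2-TZVP//B3LYP-D3(BJ)/def2-SVP in the gas phase, came out 3.3 kcal/mol too large. In the calculation, the barrier in electronic energy above the separated molecules at ωB97M-V/def2-TZVP//B3LYP-D3(BJ)/def2-SVP in the gas phase of the trifluoromethoxy member lies 1.3 kcal/mol above that of the cyanomethyl member. Beside these barriers stands a second pair: the barrier in electronic energy above the separated molecules at B3LYP-D3(BJ)/def2-SVP in the gas phase for the cyanomethyl member, 24.8 kcal/mol, is lower than that for the trifluoromethoxy member, 25.9 kcal/mol.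

For the transition states, by bond order is meant the Wiberg bond order in the IAO basis, by charge the IAO charge, at B3LYP-D3(BJ)/def2-SVP. The varied group stands on C4, the atom at which O8-C4 forms, and the partner bond across the ring is N5-C3. N5-C3 is further along than O8-C4 at the transition state of the trifluoromethoxy member. The transition state is early in both members, and the two members are about the same in the mean share of their change in bond order that the two forming bonds have made, the charge on O8 and the charge on N5, all at the transition state. How evenly do the two new bonds change? The synchronicity at the transition state of the cyanomethyl member, 0.88, is larger than that at the transition state of the trifluoromethoxy member, 0.80.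

The step ends in the ring `C[C@H]1N=NO[C@@H]1CC#N` for the cyanomethyl member and `C[C@@H]1N=NO[C@H]1OC(F)(F)F` for the trifluoromethoxy member. Between the two ends of the step, the reaction energy in electronic energy between the separate, relaxed molecules of the two sides at ωB97M-V/def2-TZVP//B3LYP-D3(BJ)/def2-SVP in the gas phase for the cyanomethyl member, -13.2 kcal/mol, is higher than that for the trifluoromethoxy member, -17.1 kcal/mol.

Back at the transition state, the atom that carries the varied group shows its charge: the charge on C4 at the transition state of the trifluoromethoxy member, 0.10 e, is more positive than that at the transition state of the cyanomethyl member, -0.06 e. At the other alkene carbon, the charge on C3 at the transition state of the cyanomethyl member, -0.10 e, is more positive than that at the transition state of the trifluoromethoxy member, -0.15 e.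

Does the charge on C3 at the transition state go along with the barrier here?

In this pair the lower barrier in electronic energy above the separated molecules at ωB97M-V/def2-TZVP//B3LYP-D3(BJ)/def2-SVP in the gas phase goes with the less negative charge on C3 at the transition state.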